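We begin at the board with the ring of atoms in which the bonds change, and we write the reaction as drawn beside it: `COC[N:8]=[N+:1]=[N-:9].CCC[C:5]#[N:2]>>CCC[c:5]1[n:8](COC)[n:1][n:9][n:2]1`. The atoms to circle are N8, N1 and N9 of the azide chain and C5 and N2 of the cyano group. N8 carries the methoxymethyl group and C5 carries the propyl group. At the saddle point these reacting atoms form a ring of five atoms. Two new bonds appear in the drawing, N8-C5 and N9-N2. In the product N2 is bonded to both C5 and N9, and N1 stands between N8 and N9. All atoms of both molecules stay in the product.

As drawn, from left to right, this step is a 1,3-dipolar cycloaddition of an organic azide to a cyano group.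

Let us ask what this costs. How high is the barrier on the way to this product, and how much energy separates the two sides of the drawing? Then a question for the whole board: how far does each answer differ when we keep the structures and change the level of theory? The saddle point and the minima on both sides are optimised at B3LYP-D3(BJ)/def2-SVP, and every other level we take up here is a single point on those geometries. The level is B3LYP-D3(BJ)/def2-SVP in the gas phase, the energies are given in electronic energy and a barrier is counted from the separated molecules, unless something else is named.

Starting from the level of the geometry, the calculation finds a barrier of 19.7 kcal/mol at B3LYP-D3(BJ)/def2-SVP in the gas phase, in electronic energy, above the separated molecules. From left to right across the arrow it has a -32.5 kcal/mol reaction energy at B3LYP-D3(BJ)/def2-SVP in the gas phase, in electronic energy, between the separate, relaxed molecules of the two sides.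

Now we open a second column on the board. We keep the basis set of the geometry's level and change the functional, which brings in PBE0-D3(BJ)/def2-SVP. How high is the barrier now? This single point returns a barrier of 19.2 kcal/mol at PBE0-D3(BJ)/def2-SVP//B3LYP-D3(BJ)/def2-SVP in the gas phase, in electronic energy, above the separated molecules. For the two sides of the arrow it gives a -41.6 kcal/mol reaction energy at PBE0-D3(BJ)/def2-SVP//B3LYP-D3(BJ)/def2-SVP in the gas phase, in electronic energy, between the separate, relaxed molecules of the two sides. From B3LYP-D3(BJ)/def2-SVP to PBE0-D3(BJ)/def2-SVP//B3LYP-D3(BJ)/def2-SVP the barrier, counted from the separated molecules, moves by 0.5 kcal/mol: the two values count as about the same; both barriers are in electronic energy in the gas phase.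

Next we take a pair of levels that share a functional and differ in basis set. We start with M06-2X/6-31G(d). What do we write for the barrier? Here the column holds a barrier of 23.7 kcal/mol at M06-2X/6-31G(d)//B3LYP-D3(BJ)/def2-SVP in the gas phase, in electronic energy, above the separated molecules. Beside it goes a -36.5 kcal/mol reaction energy at M06-2X/6-31G(d)//B3LYP-D3(BJ)/def2-SVP in the gas phase, in electronic energy, between the separate, relaxed molecules of the two sides. From B3LYP-D3(BJ)/def2-SVP to M06-2X/6-31G(d)//B3LYP-D3(BJ)/def2-SVP the barrier, counted from the separated molecules, rises by 4.0 kcal/mol; both barriers are in electronic energy in the gas phase.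

The partner in this pair is M06-2X/def2-TZVP, and we ask the same two questions of it. This single point yields a barrier of 28.8 kcal/mol at M06-2X/def2-TZVP//B3LYP-D3(BJ)/def2-SVP in the gas phase, in electronic energy, above the separated molecules. For left and right of the arrow we note a -29.0 kcal/mol reaction energy at M06-2X/def2-TZVP//B3LYP-D3(BJ)/def2-SVP in the gas phase, in electronic energy, between the separate, relaxed molecules of the two sides. From B3LYP-D3(BJ)/def2-SVP to M06-2X/def2-TZVP//B3LYP-D3(BJ)/def2-SVP the barrier, counted from the separated molecules, rises by 9.1 kcal/mol; both barriers are in electronic energy in the gas phase.

One column remains, and we put the same two questions to it. The final column opens with a barrier of 28.1 kcal/mol at ωB97X-D/def2-TZVP//B3LYP-D3(BJ)/def2-SVP in the gas phase, in electronic energy, above the separated molecules. Under it we write a -31.6 kcal/mol reaction energy at ωB97X-D/def2-TZVP//B3LYP-D3(BJ)/def2-SVP in the gas phase, in electronic energy, between the separate, relaxed molecules of the two sides. From B3LYP-D3(BJ)/def2-SVP to ωB97X-D/def2-TZVP//B3LYP-D3(BJ)/def2-SVP the barrier, counted from the separated molecules, rises by 8.4 kcal/mol; both barriers are in electronic energy in the gas phase.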